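Exam question: which bonds change in `C[C:4]([CH3:9])=[CH:3][C-:7](C)[N+:5]#[C:10]c1ccc(C#N)cc1>>C[C:4](=[CH2:9])/[CH:3]=[C:7](C)\[N:5]=[CH:10]\c1ccc(C#N)cc1`, and how high is the barrier of this step?

As drawn, C10 carries a phenyl ring with a para cyano group and is triply bonded to N5, which bears the positive charge. C7 bears the negative charge and a methyl group. C3 links C7 to C4, with a double bond to C4. C4 carries two methyl groups, and C9 is the carbon of one of them, the one holding H9. The step drawn here, read from left to right, is a [1,6] shift of hydrogen from a methyl group, cis to the dipole on the far carbon of the vinyl group, to the nitrile carbon of a C-vinyl nitrile ylide, giving a 2-azatriene.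

H9 has to leave C9 and end up on C10: H9-C10 forms and H9-C9 breaks. C9-C4 rises to a double bond, C3-C7 rises to a double bond, C4-C3 drops to a single bond and N5-C10 drops from a triple to a double bond. How long are the two bonds to H9 at the transition state, how far has each come, and what charge does H9 carry?

The bond orders are of Wiberg's kind, in the IAO basis and the charges are IAO charges, at B3LYP-D3(BJ)/def2-SVP. The optimised structure has lengths of 1.43 Å for H9-C10 and 1.30 Å for H9-C9 at the transition state. The two ends of the path have H9-C9 at 1.11 Å at the reactant end of the path and H9-C10 at 1.10 Å at the product end of the path. As for progress, H9-C10 has covered 42% of the way to its product bond order at the transition state, and H9-C9 has covered 43% of the way to its product bond order. At the transition state, H9-C9 and H9-C10 are about equally far along. Between reactant and product, this is a central transition state, and the path has a single stage. The carbon chain has a C9-C4 bond order of 1.23 at the transition state, a C3-C7 bond order of 1.25 and a C4-C3 bond order of 1.54. Beside it, the link to nitrogen has a C7-N5 bond order of 1.43. For the charge on the moving atom, the calculation finds H9 with a charge of 0.14 e at the reactant end of the path and H9 with a charge of 0.13 e at the transition state.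

How high is the climb, and where does the step end? What follows is electronic energy at ωB97X-D/def2-TZVP on geometries from B3LYP-D3(BJ)/def2-SVP in the gas phase, with each barrier counted from the reactant at its lowest located minimum, wherever nothing else is named. The step has a 12.5 kcal/mol barrier at ωB97X-D/def2-TZVP//B3LYP-D3(BJ)/def2-SVP in the gas phase, in electronic energy, above the reactant at its lowest located minimum. Its end lies at a -26.6 kcal/mol reaction energy at ωB97X-D/def2-TZVP//B3LYP-D3(BJ)/def2-SVP in the gas phase, in electronic energy, between the reactant and the product, each at its lowest located minimum.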